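`C=C/[CH:3]=[CH:5]\[CH:4]=[CH:7]/[CH2:9]c1ccoc1`

One group differs between these two chains, the group on C9: a 3-furyl group in one member, a difluoromethyl group in the other. Let us put both on the board, the 3-furyl member as `C=C/[CH:3]=[CH:5]\[CH:4]=[CH:7]/[CH2:9]c1ccoc1>>C=C[CH2:3]/[CH:5]=[CH:4]\[CH:7]=[CH:9]\c1ccoc1` and the difluoromethyl member as `C=C/[CH:3]=[CH:5]\[CH:4]=[CH:7]/[CH2:9]C(F)F>>C=C[CH2:3]/[CH:5]=[CH:4]\[CH:7]=[CH:9]\C(F)F`. Reading along either drawing, we pass a vinyl end and then C3, C5, C4, C7 and C9 in a row. H9 starts on C9 and ends on C3. H9-C3 forms and H9-C9 breaks. Along the way C4-C5 and C9-C7 rise to double bonds, while C5-C3 and C7-C4 drop to single bonds.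

Where does our change sit, then? Right on a reacting atom: C9 is the carbon from which H9 departs, and the group stays bonded to it from start to finish.

That leaves us with open questions. How high is the barrier in each member? How far has each of the two bonds to H9 come at the transition state? What charge sits on C9? Where does the step end?

Let us fix our terms: energies are given in electronic energy at ωB97M-V/def2-TZVP//B3LYP-D3(BJ)/def2-SVP in the gas phase and a barrier is counted from the reactant at its lowest located minimum, unless something else is named. With both barriers on the board, from the 3-furyl member to the difluoromethyl member the barrier in electronic energy above the reactant at its lowest located minimum at ωB97M-V/def2-TZVP//B3LYP-D3(BJ)/def2-SVP in the gas phase goes up by 3.1 kcal/mol, from 39.6 kcal/mol to 42.7 kcal/mol.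

For the transition states we need a second convention: by bond order is meant the Wiberg bond order in the IAO basis, by charge the IAO charge, at B3LYP-D3(BJ)/def2-SVP. We look at each saddle point in turn, and we begin with where it stands on the path: the transition state is central in both members.

The group stands on C9. The next bond to ask about is H9-C9, and we read it beside H9-C3, the bond forming on the other carbon. Take the 3-furyl member: H9-C9 at the transition state of the 3-furyl member, 1.42 Å, is shorter than H9-C3, 1.48 Å. Turn to the difluoromethyl member: H9-C3 at the transition state of the difluoromethyl member, 1.46 Å, and H9-C9, 1.43 Å, are about the same, and H9-C9 and H9-C3 are about equally far along at the transition state of the difluoromethyl member. Laying the two side by side, the two members are about the same in the H9-C3 distance, the H9-C9 distance, the charge on H9 and the charge on C3, all at the transition state.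

That brings us back to the carbon carrying the group. What charge does C9 hold in each member? The charge on C9 at the transition state of the difluoromethyl member, -0.23 e, is more negative than that at the transition state of the 3-furyl member, -0.20 e.

How does the step end, once H9 has arrived on C3? In the calculation, the reaction energy in electronic energy between the reactant and the product, each at its lowest located minimum at ωB97M-V/def2-TZVP//B3LYP-D3(BJ)/def2-SVP in the gas phase for the difluoromethyl member, 4.6 kcal/mol, is higher than that for the 3-furyl member, -0.3 kcal/mol.

Finally, a further comparison goes on the board: the barrier in electronic energy above the reactant at its lowest located minimum at B3LYP-D3(BJ)/def2-SVP in the gas phase for the 3-furyl member, 36.4 kcal/mol, is lower than that for the difluoromethyl member, 40.3 kcal/mol.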